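`O=c1o[cH:4][cH:5][cH:7][cH:9]1.CC(=O)N(C)[CH:1]=[CH2:3]>>CC(=O)N(C)[C@@H:1]1[C@@H:4]2OC(=O)[C@@H:9]([CH:7]=[CH:5]2)[CH2:3]1`

`O=c1o[cH:4][cH:5][cH:7][cH:9]1.C1CC1[CH:1]=[CH2:3]>>O=C1O[C@H:4]2[CH:5]=[CH:7][C@@H:9]1[CH2:3][C@H:1]2C1CC1`

As drawn, from left to right, either reaction is a Diels-Alder reaction of a 2-pyrone with an alkene.

The single change between the two structures is the group on C1 of the alkene. In the acetyl(methyl)amino member, a nitrogen bearing a methyl group and an acetyl group is bonded directly to C1; in the cyclopropyl member, a ring carbon of the cyclopropyl group is bonded directly to C1. The other alkene carbon, C3, is a methylene end. The partner in each reaction is the same pyrone, a six-membered ring of five carbons and one oxygen, with a carbonyl group beside the ring oxygen. Its diene runs from C4, bonded to the ring oxygen, through C5 and C7 to C9, bonded to the carbonyl carbon. Two bonds form, C9-C3 and C4-C1, and none breaks. Each of C5-C4, C9-C7 and C3-C1 drops to a single bond, and C7-C5 rises to a double bond. The changed group thus stands on an atom that forms a new bond. Each product is bridged: C4 and C9 are the bridgeheads, linked through C5 and C7, through the ring oxygen and the carbonyl carbon, and through C1 and C3.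

No lower barrier is named where the two lie within 1.0 kcal/mol; the barriers are told in electronic energy, all of them at B3LYP-D3(BJ)/def2-SVP; no structure is optimised anew in the solvent model: the geometries are the gas-phase ones; for either member a barrier is the height above the separated molecules. The barriers in the gas phase are 17.8 kcal/mol for the acetyl(methyl)amino member and 17.6 kcal/mol for the cyclopropyl member; at 0.2 kcal/mol apart the two are too close to call. The acetyl(methyl)amino member comes to a barrier of 19.7 kcal/mol in a conductor-like polarizable continuum model of acetonitrile, the cyclopropyl member to one of 18.3 kcal/mol; the gap is 1.4 kcal/mol, and the lower barrier is the cyclopropyl member's. Between the gas phase and the conductor-like model of acetonitrile the two barriers move by +1.9 kcal/mol (the acetyl(methyl)amino member) and +0.7 kcal/mol (the cyclopropyl member): the gap (the cyclopropyl member's barrier less the acetyl(methyl)amino member's) goes from -0.2 kcal/mol to -1.4 kcal/mol and so moves by 1.2 kcal/mol. Among 178 counted pairs that 125 reactions of the class form, a single barrier moves by a median of 0.6 kcal/mol, the gap of a pair by a median of 0.7 kcal/mol, signs left aside; eight of ten gaps keep within 1.2 kcal/mol; the order that is called in the gas phase, in 128 pairs, stands in the conductor-like model of acetonitrile in 111, is turned round in none and is too close to call in 17; the count holds this pair too. Turning to a further pair of the class, the gap in the conductor-like model of acetonitrile is estimated as the gap in the gas phase, plus or minus 1.2 kcal/mol in eight cases of ten; against a gap's 0.7 kcal/mol, a barrier's own median move is 0.6 kcal/mol: no more; how true the continuum model is lies outside these numbers. Worked on this pair: a move of 1.2 kcal/mol, within the 1.2 kcal/mol that eight of ten keep; too close to call in the gas phase, the pair's order is called in the conductor-like model of acetonitrile: the cyclopropyl member has the lower barrier.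

How often such an estimate holds was counted on some computed cases of the class; for further cases it may hold less often.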